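Which bonds have to be made and broken in the step `N#CC[C:2](CC#N)=[C:9]=O.C[C:7]#[CH:6]>>C[C:7]1=[CH:6][C:2](CC#N)(CC#N)[C:9]1=O`, and what stands on each side of it?

As drawn, from left to right, this step is a [2+2] cycloaddition of a ketene with an alkyne to a cyclobutenone.

Two bonds have to be made: C2-C6, which joins the substituted carbon of the ketene to the terminal carbon of the alkyne, and C9-C7, which joins the carbonyl carbon of the ketene to the internal carbon of the alkyne. No bond breaks outright: C2-C9, the double bond of the ketene, drops to a single bond, and C7-C6, the triple bond of the alkyne, drops to a double bond. The left side holds two molecules. The ketene carries two cyanomethyl groups on C2, and C9 is the central carbon of its cumulated unit, double-bonded to oxygen. The alkyne is propyne, with the methyl group on C7 and the hydrogen on C6. The right side holds one molecule, with a four-membered ring made of these four carbons. In it C2 is a quaternary ring carbon bearing both cyanomethyl groups, C9 is the ketone carbon of the ring, and C7 and C6 are the two alkene carbons of the ring.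

Both reaction energies are taken between the separate, relaxed molecules of the two sides, the reactant side's energy being taken off the product side's; the geometries, the harmonic frequencies and the energies all come from one level, B3LYP-D3(BJ)/def2-SVP in the gas phase; in this class two molecules become one; free energies are for ideal gases at 298.15 K, each species at 1 atm. This step's reaction energy is -48.0 kcal/mol in electronic energy and -32.5 kcal/mol in free energy: a correction of +15.5 kcal/mol. +12.8 kcal/mol is the entropy term by itself: two freely moving molecules have become one, which trades translation and rotation for vibration; beside the entropy term stands +2.7 kcal/mol of zero-point energy and thermal enthalpy. Whatever the class, over 22,021 computed steps in which two molecules become one, the largest with 28 non-hydrogen atoms, the corrections have their median at +18.1 kcal/mol; +16.1 kcal/mol to +19.7 kcal/mol holds four in five; without a class to go by, the estimate is the electronic reaction energy plus 18.1 kcal/mol, give or take 2.0 kcal/mol. That count is mostly of cycloadditions, though, and a whole class of any kind can lie outside its margin, often at about 15 kcal/mol. For the 76 steps counted in this class alone the correction has a median of +15.9 kcal/mol and spans +15.0 kcal/mol to +17.3 kcal/mol in four cases of five; this step lies inside that range. To estimate the reaction energy in free energy of a further step of this class, add 15.9 kcal/mol to its electronic reaction energy and allow 1.4 kcal/mol, as far as that range reaches from the median; it is the correction's spread that the margin measures: how accurate the reaction energy is at this level is another matter. Here the rule by the count of molecules yields -29.9 kcal/mol and the calculation -32.5 kcal/mol: a gap of 2.6 kcal/mol, outside that rule's margin of 2.0 kcal/mol. Worked with the class's median, -48.0 kcal/mol plus 15.9 kcal/mol comes to -32.1 kcal/mol, 0.4 kcal/mol from the computed -32.5 kcal/mol, inside the class's margin of 1.4 kcal/mol; of the two the class's rule lands nearer.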